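A: What did the forecaster have to go on? Only the drawing, `O[C@H:4]1C[C@H:3]2[O:1][C@@H:5]12>>O[C:4](C[CH:3]=[O:1])=[CH2:5]`, the list of bonds that change, and the method. It saw no energy, no length and no bond order.

B: Then read me the drawing.

A: The reactant `O[C@H:4]1C[C@H:3]2[O:1][C@@H:5]12` is a four-membered carbon ring that shares an edge with an epoxide. C4 carries the hydroxyl group and H4. C3 and C5 are the two carbons of the shared edge, and O1 bridges them. In the product `C=C(O)CC=O` both rings are gone.

B: Which bonds go?

A: C4-H4 breaks and C5-H4 forms, a hydrogen shift between neighbouring carbons. O1-C5 breaks, and C3-C5 breaks too. C4-C5 rises to a double bond, the enol. C3-O1 rises to a double bond, the aldehyde.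

B: How did the forecaster argue toward a barrier?

A: The forecaster reasoned that opening two small fused rings into two open pi systems should give a great driving force. It reasoned that cleaving two sigma bonds along with a hydrogen shift would still demand much reorganisation, so that the barrier should not be small.

B: And the geometry?

A: The forecaster expected the ring bonds to open ahead of the hydrogen transfer. In its view C4-H4 would be moderately stretched at the saddle point, while O1-C5 should be on its way to breaking. It guessed a central transition state.

B: Start with the hydrogen, then.

A: In the reactant minimum the optimised structure has a C4-H4 distance of 1.11 Å at the reactant end of the path. At the saddle point the calculation finds a C4-H4 distance of 1.38 Å at the transition state, beside a C5-H4 distance of 1.34 Å. On that breaking bond: the forecast of 1.30 Å for C4-H4 is 0.08 Å shorter than the calculated value and counts as a hit.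

B: What moves in the imaginary mode?

A: The saddle point has a single imaginary frequency of 1088i cm-1. Within it, C5-H4 makes up 48% of the stretching of the four forming and breaking bonds in the imaginary mode, and C4-H4 makes up 47% of the stretching of the four forming and breaking bonds in the imaginary mode.

B: Now the epoxide bond.

A: It starts from an O1-C5 distance of 1.42 Å at the reactant end of the path. The computed saddle point shows an O1-C5 distance of 2.16 Å at the transition state. The forecast of 1.95 Å for O1-C5 is 0.21 Å shorter than the calculated value.

B: How far have the bonds come, counted in bond order?

A: A convention to begin with: by bond order is meant the Wiberg bond order in the IAO basis, by charge the IAO charge, at B3LYP-D3(BJ)/def2-SVP. On that measure O1-C5 stands at 72% of its change in bond order at the transition state, and C3-C5 stands at 9% of its change in bond order. For the hydrogen, C4-H4 stands at 55% of its change in bond order and C5-H4 stands at 45% of its change in bond order. On this measure the guess that the ring bonds would open ahead of the hydrogen transfer holds for O1-C5 but not for C3-C5, which lags behind.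

B: And over all four?

A: On average the four forming and breaking bonds stand at 46% of their change in bond order. As to where the saddle point lies, the blind forecast that the transition state would be central holds: the transition state is central.

B: That leaves the height. State how the energies are counted.

A: Here energies are given in electronic energy at M06-2X/def2-TZVP//B3LYP-D3(BJ)/def2-SVP in the gas phase, unless something else is named, and a barrier is counted from the minimum at the reactant end of the path. Across the step the calculation gives a -30.4 kcal/mol reaction energy in electronic energy between the minima at the two ends of the path at M06-2X/def2-TZVP//B3LYP-D3(BJ)/def2-SVP in the gas phase.

B: And the climb?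

A: The path passes over a 66.9 kcal/mol barrier in electronic energy above the minimum at the reactant end of the path at M06-2X/def2-TZVP//B3LYP-D3(BJ)/def2-SVP in the gas phase. Set against it, the blind forecast of 36.0 kcal/mol for the barrier in electronic energy above the minimum at the reactant end of the path at M06-2X/def2-TZVP//B3LYP-D3(BJ)/def2-SVP in the gas phase lies 30.9 kcal/mol under the calculated value.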